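How do I read this step, `C[O:3][CH:9]1ON[C:4](=O)[O:8]1>>C[O:3][C:4](=O)NO[CH:9]=[O:8]`, and how far does its barrier depend on the calculation behind it?

Look at the two ring carbons that take part. C9 has four single bonds: one to hydrogen, one to the methoxy oxygen O3, one to the ring oxygen O8, and one to a second ring oxygen, the one attached to nitrogen. C4 is the carbonyl carbon of the same ring: it has a double bond to an oxygen outside the ring, a single bond to the ring nitrogen and a single bond to O8. The nitrogen carries a hydrogen. Five atoms make up the ring of the reactant: C9, the oxygen attached to nitrogen, the nitrogen, C4 and O8. O3 carries a methyl group. Four bonds change in this step.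

What is called its class here: steps of two public data sets, computed anew, whose bonds form, break and change in order between the same elements and in the same pattern as this one's.

One bond forms: C4-O3 forms, and O3 keeps its methyl group. Two bonds break. C9-O3 breaks, and the methoxy group leaves C9. C4-O8 breaks, and the ring opens there. C9-O8 rises to a double bond. At the saddle point the reacting atoms O3, C4, O8 and C9 form a ring of four atoms.

The product `C[O:3][C:4](=O)NO[CH:9]=[O:8]` is an open chain. New in it are the methoxy group on C4, which now bears that group, the carbonyl oxygen and the nitrogen, and the formyl group at C9, which now bears hydrogen, the double bond to O8 and the oxygen attached to nitrogen.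

Barriers from the minimum at the reactant end of the path, in electronic energy, in the gas phase, on geometries optimised at B3LYP-D3(BJ)/def2-SVP. -3.7 kcal/mol: by so much this step's barrier moves from M06-2X/def2-TZVP, 59.6 kcal/mol, to ωB97M-V/def2-TZVP, 55.9 kcal/mol. Among the 112 steps of its class computed alike the median move is -3.6 kcal/mol; between -5.0 kcal/mol and -2.8 kcal/mol lie eight of ten: this step lies inside that span. For a next step of this class computed alike: add the class's median to the barrier at M06-2X/def2-TZVP and allow for 1.4 kcal/mol: in eight of ten or more of these steps the sum lay that near the barrier at ωB97M-V/def2-TZVP. This step's own sum, 56.0 kcal/mol, misses its barrier at ωB97M-V/def2-TZVP by 0.1 kcal/mol: within the allowance; without the median added the miss is 3.7 kcal/mol; this step is one of the 112 steps counted.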